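Two bonds have to be made in `CO[C:6]([CH:5]=[CH2:9])=[CH2:2].CCOC(=O)[C:3]#[CH:7]>>CCOC(=O)[C:3]1=[CH:7][CH2:2][C:6](OC)=[CH:5][CH2:9]1`: C9-C3 and C2-C7. C9-C5 drops to a single bond, and C6-C2 drops to a single bond. C5-C6 rises to a double bond. C3-C7 is a triple bond in the reactant and a double bond in the product. The methoxy group stays on C6, the ester group stays on C3, and the product holds a six-membered ring of C3, C7, C2, C6, C5 and C9.

The step drawn here, read from left to right, is a Diels-Alder reaction with an alkyne as the dienophile. Turning an acyl group about its bond to the alkyne carbon can give more than one saddle point, and only one of them is given here, so its barrier is not shown to be the lowest; in a check of twelve reactions of ester and ketone alkynes (b3lyp-d3bj with def2-svp, three starts each, one group turned) two or three were found, the next about as high as the lowest on ten.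

On which structures do the energies stand? The saddle point and the minima on both sides were optimised at B3LYP-D3(BJ)/def2-SVP in the gas phase, and at that saddle point the reacting atoms form a ring of six atoms. Every other level here is a single point on those structures.

How high is the barrier to closing these two bonds? For the energies, what follows is electronic energy at B3LYP-D3(BJ)/def2-SVP in the gas phase, with each barrier counted from the separated molecules, wherever nothing else is named. The level of the geometry returns a barrier of 13.2 kcal/mol at B3LYP-D3(BJ)/def2-SVP in the gas phase, in electronic energy, above the separated molecules.

What do the other levels say of this saddle point? Four single points answer that, taken by name, one after another. The opening one comes to a barrier of 19.1 kcal/mol at B3LYP/6-31G(d)//B3LYP-D3(BJ)/def2-SVP in the gas phase, in electronic energy, above the separated molecules. Next stands a barrier of 11.6 kcal/mol at B3LYP-D3(BJ)/6-31G(d)//B3LYP-D3(BJ)/def2-SVP in the gas phase, in electronic energy, above the separated molecules. The third single point yields a barrier of 17.8 kcal/mol at ωB97X-D/def2-SVP//B3LYP-D3(BJ)/def2-SVP in the gas phase, in electronic energy, above the separated molecules. The fourth yields a barrier of 19.3 kcal/mol at ωB97X-D/6-311+G(d,p)//B3LYP-D3(BJ)/def2-SVP in the gas phase, in electronic energy, above the separated molecules.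

What separates the two sides of the step at each of these levels? The level of the geometry returns a -74.2 kcal/mol reaction energy at B3LYP-D3(BJ)/def2-SVP in the gas phase, in electronic energy, between the separate, relaxed molecules of the two sides. The opening single point comes to a -67.8 kcal/mol reaction energy at B3LYP/6-31G(d)//B3LYP-D3(BJ)/def2-SVP in the gas phase, in electronic energy, between the separate, relaxed molecules of the two sides. Next stands a -74.5 kcal/mol reaction energy at B3LYP-D3(BJ)/6-31G(d)//B3LYP-D3(BJ)/def2-SVP in the gas phase, in electronic energy, between the separate, relaxed molecules of the two sides. The third single point yields a -79.9 kcal/mol reaction energy at ωB97X-D/def2-SVP//B3LYP-D3(BJ)/def2-SVP in the gas phase, in electronic energy, between the separate, relaxed molecules of the two sides. The fourth yields a -72.5 kcal/mol reaction energy at ωB97X-D/6-311+G(d,p)//B3LYP-D3(BJ)/def2-SVP in the gas phase, in electronic energy, between the separate, relaxed molecules of the two sides.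

One question remains: how far does each barrier lie from the number at the level of the geometry? Taking the single points in the same order, from B3LYP-D3(BJ)/def2-SVP to B3LYP/6-31G(d)//B3LYP-D3(BJ)/def2-SVP the barrier, counted from the separated molecules, rises by 5.9 kcal/mol; both barriers are in electronic energy in the gas phase. For the second of them, from B3LYP-D3(BJ)/def2-SVP to B3LYP-D3(BJ)/6-31G(d)//B3LYP-D3(BJ)/def2-SVP the barrier, counted from the separated molecules, falls by 1.6 kcal/mol; both barriers are in electronic energy in the gas phase. For the third, from B3LYP-D3(BJ)/def2-SVP to ωB97X-D/def2-SVP//B3LYP-D3(BJ)/def2-SVP the barrier, counted from the separated molecules, rises by 4.6 kcal/mol; both barriers are in electronic energy in the gas phase. And for the fourth, from B3LYP-D3(BJ)/def2-SVP to ωB97X-D/6-311+G(d,p)//B3LYP-D3(BJ)/def2-SVP the barrier, counted from the separated molecules, rises by 6.1 kcal/mol; both barriers are in electronic energy in the gas phase.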